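Which bonds have to change in `Fc1cc(F)cc([C@H:2]2[CH:1]=[CH:5][O:7]2)c1>>Fc1cc(F)cc(/[CH:2]=[CH:1]/[CH:5]=[O:7])c1`? O7-C2 breaks. O7-C5 rises to a double bond. C1-C2 rises to a double bond. C5-C1 drops to a single bond. That makes one bond lost, and no pair of separate atoms gets joined. I read the left side again. C2, C1, C5 and O7 make a four-membered ring. C2 carries one hydrogen and the aryl group with its two fluorine atoms. C1 and C5 share the double bond of the ring. On the right the ring is gone. I see an open chain: the aryl group on C2, a double bond from C2 to C1, a single bond from C1 to C5, and a double bond from C5 to O7 at the end of the chain.

The step drawn here, read from left to right, is a four-electron ring opening of a 2H-oxete.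

Now the calculation. The saddle point and the minima on both sides were optimised at B3LYP-D3(BJ)/def2-SVP, in the gas phase. I keep those geometries from here on. Every other level is a single point on them. That leaves me three questions. How high is the barrier at the geometry's own level? What do the other levels give for this saddle point? How far does each of them stand from the geometry's own level?

Energies are given in electronic energy at B3LYP-D3(BJ)/def2-SVP in the gas phase, unless something else is named, and a barrier is counted from the reactant at its lowest located minimum. For this step, the geometry's own level yields a barrier in electronic energy above the reactant at its lowest located minimum at B3LYP-D3(BJ)/def2-SVP in the gas phase that comes to 17.9 kcal/mol. I take the next level, which differs from that one in its basis set alone. Here the calculation has a barrier in electronic energy above the reactant at its lowest located minimum at B3LYP-D3(BJ)/6-31G(d)//B3LYP-D3(BJ)/def2-SVP in the gas phase that comes to 16.8 kcal/mol. The level after that keeps this basis set and brings a new functional. For the saddle point it yields a barrier in electronic energy above the reactant at its lowest located minimum at M06-2X/6-31G(d)//B3LYP-D3(BJ)/def2-SVP in the gas phase that comes to 25.5 kcal/mol. The last level returns to the basis set of the geometry's own level, with a third functional. On the same structures I get a barrier in electronic energy above the reactant at its lowest located minimum at PBE0-D3(BJ)/def2-SVP//B3LYP-D3(BJ)/def2-SVP in the gas phase that comes to 21.9 kcal/mol.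

What about the two ends of the step? I go through the levels in the same order. The geometry's own level has a -33.3 kcal/mol reaction energy in electronic energy between the separate, relaxed molecules of the two sides at B3LYP-D3(BJ)/def2-SVP in the gas phase. The next one has a -33.6 kcal/mol reaction energy in electronic energy between the separate, relaxed molecules of the two sides at B3LYP-D3(BJ)/6-31G(d)//B3LYP-D3(BJ)/def2-SVP in the gas phase. Then comes a -27.5 kcal/mol reaction energy in electronic energy between the separate, relaxed molecules of the two sides at M06-2X/6-31G(d)//B3LYP-D3(BJ)/def2-SVP in the gas phase. The last one has a -28.2 kcal/mol reaction energy in electronic energy between the separate, relaxed molecules of the two sides at PBE0-D3(BJ)/def2-SVP//B3LYP-D3(BJ)/def2-SVP in the gas phase.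

Back to the saddle point and my third question. How far does each barrier stand from the one at the geometry's own level? I commit to the same order once more. In electronic energy in the gas phase, the change from B3LYP-D3(BJ)/def2-SVP to B3LYP-D3(BJ)/6-31G(d)//B3LYP-D3(BJ)/def2-SVP lowers the barrier, counted from the reactant at its lowest located minimum, by 1.2 kcal/mol. For the next level, in electronic energy in the gas phase, the change from B3LYP-D3(BJ)/def2-SVP to M06-2X/6-31G(d)//B3LYP-D3(BJ)/def2-SVP raises the barrier, counted from the reactant at its lowest located minimum, by 7.6 kcal/mol. And for the last one, in electronic energy in the gas phase, the change from B3LYP-D3(BJ)/def2-SVP to PBE0-D3(BJ)/def2-SVP//B3LYP-D3(BJ)/def2-SVP raises the barrier, counted from the reactant at its lowest located minimum, by 4.0 kcal/mol.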